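`c1cc(F)cc(c1-c1cc(-c2cccnc2)[n:10][c:2]2c1cc[n+:8]([c:9]2-[c:5]1[c:3](ccc[c:7]1[Cl:6])[Cl:1])[O-:4])Cl`

A naphthyridine core, two pyridine rings fused along a shared edge, carries a dichlorophenyl ring at C9 through the single bond C9-C5, with the oxide oxygen O4 on the neighbouring N8: `c1cc(F)cc(c1-c1cc(-c2cccnc2)[n:10][c:2]2c1cc[n+:8]([c:9]2-[c:5]1[c:3](ccc[c:7]1[Cl:6])[Cl:1])[O-:4])Cl`. The ring holding N10 bears a pyridyl ring on the carbon next to N10 and a chlorofluorophenyl ring further round. The moving part is the bond C9-C5. No bond forms or breaks: this is a biaryl-type turn through the plane. Around C9-C5, C3 bears a chlorine, C7 bears a chlorine, N8 bears an N-oxide oxygen and C2 belongs to a fused ring. In the flat form N8 lines up with C7, and C2 with C3. OrbMol v2 (a neural network potential) supplied the energies and coordinates.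

The forecaster began with the starting form, placing the dichlorophenyl ring almost square to the fused core, where both chlorines stayed clear of O4 and N10, and judging conjugation across the bond too weak to compete. It allowed a small tilt toward the less hostile nitrogen side, as the two flanks of the core differed. Because the dichlorophenyl ring was symmetric, it reasoned, either sense of rotation forced the same passage, with one chlorine sliding past O4 while the other passed N10. It ranked the contact at O4 as the worse, the charged oxygen being bulky and electron-rich, and the one at N10 as milder, though still a lone pair facing a chlorine. It pictured relief through a stretched C9-C5 bond, splayed angles at C9 and C5, and buckled rings. Likening the case to a hindered system with a substituent at almost every ortho position, it committed to a high barrier.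

Numbers mean gas-phase electronic energy, measured from the starting form. The calculation assigns the turn a 43.4 kcal/mol barrier. The path was followed from a single starting conformer. The end lies at 0.2 kcal/mol against the start, which counts as level. The verdict on the height comes first. The forecast of 28.0 kcal/mol for the barrier ended up 15.4 kcal/mol too low. The geometry of the path gives the second verdict. At the transition state the angle between the two ring planes comes to 8°; it is about 80° before the turn and about 80° after the turn. On the twist at the start the forecaster said 85°, which is about 5° too wide. The torsion N8-C9-C5-C3 is -169° in the transition structure. The forecast singled out two contacts, one on each flank of the axis. Where N8 passes C7, O4···Cl6 closes to 2.61 Å at the saddle point. Where C2 passes C3, N10···Cl1 closes to 2.72 Å in the transition state. The potential was trained to match ωB97M-V/def2-TZVPD. The forecast also named three forms of relief, and the axis and the angle at C9 can be followed along the path. C9-C5 passes from 1.48 Å through 1.47 Å at the saddle to 1.48 Å. At the transition state the angle C2-C9-C5 comes to 126°; it is 122° before the turn and 122° after the turn. One ring is symmetric about the axis in the drawing, so a turn in the opposite sense brings equivalent atoms together; it was not computed.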